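I start with the drawing: `CO[C:8](=[O:4])[N-:1][N+:7]#[C:5]c1cccnc1>>CO[c:8]1[o:4][c:5](-c2cccnc2)[n:7][n:1]1`. On the left, C5 carries the pyridine ring and is tied by a triple bond to N7, which bears the positive charge. N7 is joined to N1, which bears the negative charge. N1 carries a methoxycarbonyl group: C8 is the carbonyl carbon, O4 is its carbonyl oxygen, and a methoxy group is attached to C8 as well. The two ends of this chain are C5, with its pyridine ring, and O4 on the carbonyl. On the right those ends are joined. The one new bond in the drawing is C5-O4, and the product holds a five-membered ring of O4, C5, N7, N1 and C8, with the pyridine ring on C5 and the methoxy group on C8.

The step drawn here, read from left to right, is a ring closure of an N-acyl nitrile imine to a 1,3,4-oxadiazole. The ring closes through the carbonyl oxygen of the alkoxycarbonyl group on nitrogen, not through that group's alkoxy oxygen.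

The saddle point and the minima on both sides were optimised at B3LYP-D3(BJ)/def2-SVP, and each other level here is a single point on those geometries. How high is the barrier to this ring closure? How much does that figure differ from one level to the next? And where does the product lie relative to the reactant?

The setting, unless another is named: electronic energy, B3LYP-D3(BJ)/def2-SVP, the gas phase, with a barrier measured from the reactant at its lowest located minimum.

A barrier quoted in a paper is always a barrier at some level, and I take the differences first. From B3LYP-D3(BJ)/def2-SVP to M06-2X/6-311+G(d,p)//B3LYP-D3(BJ)/def2-SVP the barrier, counted from the reactant at its lowest located minimum, rises by 1.6 kcal/mol; both barriers are in electronic energy in the gas phase. For the other single point, from B3LYP-D3(BJ)/def2-SVP to ωB97X-D/def2-TZVP//B3LYP-D3(BJ)/def2-SVP the barrier, counted from the reactant at its lowest located minimum, moves by 0.5 kcal/mol: the two values count as about the same; both barriers are in electronic energy in the gas phase.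

Now the height itself, in the same order. Level after level on the same structures (the saddle point and the minima on both sides, from B3LYP-D3(BJ)/def2-SVP), the barrier in electronic energy above the reactant at its lowest located minimum in the gas phase reads 11.0 kcal/mol at B3LYP-D3(BJ)/def2-SVP, 12.6 kcal/mol at M06-2X/6-311+G(d,p) and 11.5 kcal/mol at ωB97X-D/def2-TZVP.

That leaves the product. The ring closure comes with a reaction energy of -22.5 kcal/mol in electronic energy between the reactant and the product, each at its lowest located minimum at B3LYP-D3(BJ)/def2-SVP in the gas phase. The first single point gives a reaction energy of -28.4 kcal/mol in electronic energy between the reactant and the product, each at its lowest located minimum at M06-2X/6-311+G(d,p)//B3LYP-D3(BJ)/def2-SVP in the gas phase. The second gives a reaction energy of -28.0 kcal/mol in electronic energy between the reactant and the product, each at its lowest located minimum at ωB97X-D/def2-TZVP//B3LYP-D3(BJ)/def2-SVP in the gas phase.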